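`C[C@@H]1[O:2][CH2:6][CH2:7]1`

A: Look at the ring of three atoms in which bonds form and break: C6, C7 and H6. In the reactant `C[C@@H]1[O:2][CH2:6][CH2:7]1` it is not drawn as a ring. C6 carries H6, and C6 is bonded to C7, its neighbour in the four-membered ether ring. C7 and H6 have no bond to each other.

B: And the product?

A: The product is `CC([O+:2]=[CH-:6])[CH3:7]`. C7-H6 forms, C6-H6 breaks, and C7-C6 breaks. So the four-membered ring opens, C7 ends as a methyl carbon, and C6 stays attached to O2 alone, with one hydrogen left on it.

B: The drawing also puts a positive formal charge on O2 and a negative one on C6. What about C6-O2?

A: C6-O2 is drawn single in the reactant, and in the product it rises to a double bond.

B: Then my questions. How high does the path go? Where on it does the transition state lie? And do the three bonds of the small ring change one by one or in a single sweep?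

A: Two conventions come ahead of any value. On energies: unless something else is named, an energy here is an electronic energy at B3LYP-D3(BJ)/def2-SVP in the gas phase, and a barrier is counted from the minimum at the reactant end of the path. On bonding: by bond order is meant the Wiberg bond order in the IAO basis, by charge the IAO charge.

B: Start near the reactant end of the stretch. I want to see how close H6 stands to C7 there, and whether the ring bond of the two carbons still holds.

A: The calculation gives a point for that: at 8% of the stretch of the path in which the bonds change the electronic energy at B3LYP-D3(BJ)/def2-SVP in the gas phase is 67.8 kcal/mol above the minimum at the reactant end of the path, with C7-H6 at 1.80 Å (bond order 0.06), C6-H6 at 1.11 Å (0.88), C7-C6 at 2.02 Å (0.90).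

B: Now the top. Where is it?

A: According to the calculation, the transition state lies at 36% of the stretch of the path in which the bonds change.

B: How does that position rate in terms of the bonds themselves?

A: Here the calculation says that judged by how far the bond changes have come, the transition state is central.

B: Then the sequence question. Is there any separation among the three changes?

A: The calculation finds that along the path the bonds change in one stage.

B: Go on toward the product side. What I want to look at there is whether H6 has settled on C7, how much contact it keeps with C6, and how wide the gap between the two carbons has become.

A: For that side, at 77% of the stretch of the path in which the bonds change the electronic energy at B3LYP-D3(BJ)/def2-SVP in the gas phase is 75.3 kcal/mol above the minimum at the reactant end of the path, with C7-H6 at 1.11 Å (bond order 0.84), C6-H6 at 1.71 Å (0.11), C7-C6 at 2.32 Å (0.14).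

B: That leaves the height of the climb. Give me the path's own value.

A: At the top of the path the calculation gives a barrier of 85.9 kcal/mol in electronic energy above the minimum at the reactant end of the path at B3LYP-D3(BJ)/def2-SVP in the gas phase.

B: Is there a second opinion on the same geometries?

A: Yes, a single-point treatment gives a barrier of 86.1 kcal/mol in electronic energy above the minimum at the reactant end of the path at ωB97M-V/def2-TZVP//B3LYP-D3(BJ)/def2-SVP in the gas phase.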